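What happens to the rearrangement `FC(F)(F)c1cccc(/[CH:1]=[CH:5]\[CH2:7][O:6][C:2]#[N:4])c1>>FC(F)(F)c1cccc([C@@H:1]([N:4]=[C:2]=[O:6])[CH:5]=[CH2:7])c1` when the group on C1 is changed to isopropoxy, as in `CC(C)O/[CH:1]=[CH:5]\[CH2:7][O:6][C:2]#[N:4]>>CC(C)O[C@@H:1]([CH:5]=[CH2:7])[N:4]=[C:2]=[O:6]`?

Start with the bonds that have to be made and broken, and read them off the labels: N4-C1 forms and O6-C7 breaks. In the reactant, N4 is the nitrogen of the cyano group, joined to C2, and C2 is joined in turn to O6. O6 is held to the methylene carbon C7, C7 to C5, and C5 is doubly bonded to C1. Walk round those atoms and you meet C1, C5, C7, O6, C2 and N4: at the transition state they form a ring of six atoms. Along the way C2-O6 rises to a double bond, C7-C5 rises to a double bond, C2-N4 drops to a double bond, and C5-C1 drops to a single bond.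

Now the change. One member has the 3-(trifluoromethyl)phenyl group on C1, the other the isopropoxy group, and the rest of the reactant is the same. C1 gains a new bond, so the change sits directly on a reacting atom. Two questions are open. How high is the barrier in each member? And what does each transition state look like?

Here the level is ωB97M-V/def2-TZVP//B3LYP-D3(BJ)/def2-SVP in the gas phase, energies are told in electronic energy and a barrier is measured from the reactant at its lowest located minimum, save where something else is named. In the calculation, from the isopropoxy member to the 3-(trifluoromethyl)phenyl member the barrier in electronic energy above the reactant at its lowest located minimum at ωB97M-V/def2-TZVP//B3LYP-D3(BJ)/def2-SVP in the gas phase goes up by 5.3 kcal/mol, from 13.1 kcal/mol to 18.4 kcal/mol.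

Take the transition states one bond at a time. The bond orders are of Wiberg's kind, in the IAO basis, at B3LYP-D3(BJ)/def2-SVP. The group stands on C1. The bond to ask about now is N4-C1: how long is it, and how far has it come? N4-C1 at the transition state of the isopropoxy member, 2.71 Å, is longer than that bond at the transition state of the 3-(trifluoromethyl)phenyl member, 2.53 Å. As for its progress, the share of its change in bond order that N4-C1 has made at the transition state of the isopropoxy member, 9%, is smaller than that at the transition state of the 3-(trifluoromethyl)phenyl member, 15%.

Then O6-C7, the bond that breaks. The two members are about the same in the O6-C7 distance and the share of its change in bond order that O6-C7 has made, all at the transition state.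

Which of the two bonds has come further within each member? At the transition state of the isopropoxy member, O6-C7 is further along than N4-C1, and at the transition state of the 3-(trifluoromethyl)phenyl member, O6-C7 is further along than N4-C1. As for the place of the saddle point on the path, the transition state is early in both members.

Where does the step end? The reaction energy in electronic energy between the reactant and the product, each at its lowest located minimum at ωB97M-V/def2-TZVP//B3LYP-D3(BJ)/def2-SVP in the gas phase for the 3-(trifluoromethyl)phenyl member, -26.2 kcal/mol, is lower than that for the isopropoxy member, -23.0 kcal/mol.

A second pair of barriers completes the energies: the barrier in electronic energy above the reactant at its lowest located minimum at B3LYP-D3(BJ)/def2-SVP in the gas phase for the isopropoxy member, 9.3 kcal/mol, is lower than that for the 3-(trifluoromethyl)phenyl member, 14.4 kcal/mol.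

Does the barrier go along with the N4-C1 distance at the transition state here?

In this pair the lower barrier in electronic energy above the reactant at its lowest located minimum at ωB97M-V/def2-TZVP//B3LYP-D3(BJ)/def2-SVP in the gas phase goes with the longer N4-C1 distance at the transition state.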